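`C[C@@H:3]([N:7]([CH2:9][c:5]1nc(cc[cH:1]1)C(O)=O)[C:8]([c:2]1cc2c(cccc2)n[cH:6]1)=[O:4])c1ccc(cc1)F` Walk along this structure from the carboxylic acid. The acid sits on a pyridine ring, on the carbon beside the ring nitrogen. On the other side of that nitrogen, C5 carries the methylene C9, and C9 is bonded to N7. N7 holds the remaining groups: C3, which bears a methyl group and a fluorophenyl ring, and the carbonyl carbon C8, which bears O4 and reaches the quinoline ring through C2. The moving part is the bond C8-N7. The step is a rotation around the bond from carbon to nitrogen in a tertiary amide. The path runs from the start through the saddle point to the end. OrbMol v2 (a neural network potential) yielded energies and structures.

A blind forecast came first; it saw the drawing, the kind of step and a note on the starting form, and no number. The forecaster reasoned that turning C8-N7 would break the overlap between the nitrogen lone pair and the carbonyl, leaving N7 pyramidal and the axis stretched to a single-bond length, or a little beyond it for a nitrogen carrying a branched substituent. Simple dialkyl amides served as the reference, and the twisted quinoline on C8 was judged to compete for the carbonyl and take something off their cost, although its electron-poor ring would give part of that back. The groups at C3 and C9 seemed to strain the flat ground state against the aryl ring, and the forecaster saw that strain easing in the perpendicular geometry, which pulled the barrier down further. The starting form, with C3 beside the small O4 and the slimmer C9 facing the quinoline, looked like the comfortable rotamer, so no strained origin was helping the turn. The distant carboxylic acid received little weight beyond possible weak contacts during the turn, and on those grounds the forecaster committed to a figure.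

Barriers count from the starting minimum, in gas-phase electronic energy, if nothing else is said. The turn carries a 14.5 kcal/mol barrier in electronic energy and a barrier of 14.1 kcal/mol in free energy (298 K, one atmosphere, low modes treated after Grimme). The path was traced from one initial conformer. The forecast of 14.5 kcal/mol for the barrier in electronic energy met the computed value. The end lies at 0.0 kcal/mol in electronic energy against the start, which counts as level, and in free energy at 298 K, end minus start is -0.7 kcal/mol.

The geometry comes next, read atom by atom. C8-N7 is 1.37 Å at the start, 1.43 Å at the transition state and 1.36 Å at the end. For the axis at the transition state the guess stood at 1.45 Å, 0.02 Å too long. At the saddle point C8-O4 reads 1.21 Å; it is 1.22 Å at the start and 1.22 Å at the end. The total of the bond angles around N7 goes from 360° at the start to about 340° at the saddle and to 359° at the end.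

Two torsions follow the substituents on N7 around the turn. At the start C3 stands on the side of O4, and at the end C9 does. The torsion angle O4-C8-N7-C3 is about 5° at the start, 68° at the transition state and about 180° at the end, and the torsion O4-C8-N7-C9 is about -175° at the start, -66° in the transition structure and about -10° at the end. At the transition state both groups on N7 lean toward O4, one on each face of the carbonyl plane.

Outward from the axis, the pyridine and quinoline rings complete the account. A turn about C9-C5 comes with the motion, and the torsion N7-C9-C5-C1 reads -130° in the transition state, against about -130° at the start and about 180° at the end. The group joined through C8-C2 turns as well, and at the saddle point the departure from flat about C8-C2 comes to about 10°; it is about 65° at the start and about 85° at the end.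

The method behind these values has a reference of its own. OrbMol v2 was built to copy ωB97M-V in def2-TZVPD. The last remark concerns the search itself. Only one of the two ways over the top was calculated.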